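`C[n:1]1[n:7][n:8][c:6](-c2ccccc2C2OCCO2)[n:2]1`

C6-N8 and N1-N7 break, and those are the two bonds lost; as drawn, no bond forms between atoms that were apart in the starting ring. C6-N2 and N7-N8 stay in place, and both are drawn as triple bonds on the product side. The full labelled reaction, for my own reference: `C[n:1]1[n:7][n:8][c:6](-c2ccccc2C2OCCO2)[n:2]1>>C[N-:1][N+:2]#[C:6]c1ccccc1C1OCCO1.[N:7]#[N:8]`.

The starting molecule is `C[n:1]1[n:7][n:8][c:6](-c2ccccc2C2OCCO2)[n:2]1`. It has a five-membered ring made of four nitrogens and one carbon. Going round that ring from the atom with the methyl group, the order is N1, N7, N8, C6, N2, and back to N1. So the methyl group is on N1, and C6 carries a benzene ring. N2, N7 and N8 carry no substituent at all.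

The benzene ring has one more substituent, on the carbon next to the one joined to the heterocycle. That substituent is a second five-membered ring, made of two oxygens, two methylene carbons and one further carbon. This further carbon lies between the two oxygens and is the atom joined to the benzene ring.

Two molecules come out. N7 and N8 leave as a pair, as dinitrogen, `N#N`, carrying nothing else. The other product is `C[N-:1][N+:2]#[C:6]c1ccccc1C1OCCO1`, an open chain running N1, N2, C6. Its formal charges are minus on N1 and plus on N2, whereas the starting ring is drawn with none. The methyl group ends up on N1, at one end of that chain. The benzene ring ends up on C6, at the other end, with its oxygen-containing ring drawn unchanged beside it.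

As drawn, this reaction is a loss of dinitrogen from a 2,5-disubstituted tetrazole to a nitrile imine; a card of that class is counted over 39 such reactions that we have computed ourselves, each with a path that joins its two ends; all of them have an acceptor group, an alkyl group or a substituted alkyl group as their varied group; the card was counted without this reaction, of which the same holds. The level is ωB97M-V/def2-TZVP//B3LYP-D3(BJ)/def2-SVP in the gas phase, the energies are electronic, and a barrier counts from the minimum at the reactant end of the path. The card's barriers have a median of 51.5 kcal/mol, which is the card's estimate for this reaction; eight of ten lie between 45.7 kcal/mol and 52.9 kcal/mol. As an estimate for a member left out, the median of the others has a mean absolute error of 2.3 kcal/mol; for 79% of the members it lies within two kcal/mol. This reaction's calculated barrier is 50.4 kcal/mol. This barrier lies inside the span in which eight of ten of the card's barriers lie. The estimate missed by 1.1 kcal/mol, too high; that is smaller than the card's mean error of 2.3 kcal/mol. At the saddle point, for C6-N8 eight of ten of the card's reactions have 1.78 Å to 1.83 Å; their median, the estimate, is 1.81 Å, and the calculation gives 1.82 Å, 0.01 Å from it; for N1-N7 eight of ten of the card's reactions have 2.13 Å to 2.26 Å; their median, the estimate, is 2.16 Å, and the calculation gives 2.13 Å, 0.03 Å from it. Judged by how far the bond changes have come, the transition state is late.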